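What can be read off the structures before any energy is asked for? In `[H]/[N:3]=[CH:7]\C`, an imine, N3 carries one hydrogen and is doubly bonded to C7, and C7 carries a methyl group and a hydrogen. In `N[CH2:8][CH2:4][OH:1]`, an amino group sits on C8, C8 is bonded to C4, and C4 carries O1, whose hydrogen is H1.

What has to happen on the way to `[CH2:4]=[O:1]` and `C[CH:7]([NH2:3])[CH2:8]N`? C8-C7 forms and H1-N3 forms. C4-C8 breaks and O1-H1 breaks. C4-O1 rises to a double bond, and C7-N3 drops to a single bond. At the saddle point, O1, H1, N3, C7, C8 and C4 form a ring of six atoms.

That saddle point and the minima on both sides were optimised at B3LYP-D3(BJ)/def2-SVP in the gas phase; every other level here is a single point on those geometries. A sceptic has two questions at this stage. How high is the barrier at each level? And how far apart do the levels put it? Barriers are counted from the separated molecules; unless something else is named they are given in electronic energy, in the gas phase, at B3LYP-D3(BJ)/def2-SVP. For this saddle point the calculation gives a barrier of 51.6 kcal/mol in electronic energy above the separated molecules at B3LYP-D3(BJ)/def2-SVP in the gas phase.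

What does a single point with the same basis set give? It brings a barrier of 58.9 kcal/mol in electronic energy above the separated molecules at B3LYP/def2-SVP//B3LYP-D3(BJ)/def2-SVP in the gas phase. Two single points with another basis set remain to be examined. The first yields a barrier of 61.8 kcal/mol in electronic energy above the separated molecules at M06-2X/def2-TZVP//B3LYP-D3(BJ)/def2-SVP in the gas phase. The second yields a barrier of 62.5 kcal/mol in electronic energy above the separated molecules at ωB97M-V/def2-TZVP//B3LYP-D3(BJ)/def2-SVP in the gas phase.

The barrier is one quantity; what about the balance between the two sides of the reaction? Two molecules go in and two come out, and each level has to be asked separately. The optimised minima yield a 0.1 kcal/mol reaction energy in electronic energy between the separate, relaxed molecules of the two sides at B3LYP-D3(BJ)/def2-SVP in the gas phase. The single point with the same basis set brings a 1.3 kcal/mol reaction energy in electronic energy between the separate, relaxed molecules of the two sides at B3LYP/def2-SVP//B3LYP-D3(BJ)/def2-SVP in the gas phase. Next comes a 1.5 kcal/mol reaction energy in electronic energy between the separate, relaxed molecules of the two sides at M06-2X/def2-TZVP//B3LYP-D3(BJ)/def2-SVP in the gas phase. The remaining single point brings a 0.4 kcal/mol reaction energy in electronic energy between the separate, relaxed molecules of the two sides at ωB97M-V/def2-TZVP//B3LYP-D3(BJ)/def2-SVP in the gas phase.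

One question is still open: how large is each shift of the barrier against the level at which the geometries were found? Taking the levels in the same order, in electronic energy in the gas phase, the change from B3LYP-D3(BJ)/def2-SVP to B3LYP/def2-SVP//B3LYP-D3(BJ)/def2-SVP raises the barrier, counted from the separated molecules, by 7.2 kcal/mol. Next, in electronic energy in the gas phase, the change from B3LYP-D3(BJ)/def2-SVP to M06-2X/def2-TZVP//B3LYP-D3(BJ)/def2-SVP raises the barrier, counted from the separated molecules, by 10.2 kcal/mol. For the remaining single point, in electronic energy in the gas phase, the change from B3LYP-D3(BJ)/def2-SVP to ωB97M-V/def2-TZVP//B3LYP-D3(BJ)/def2-SVP raises the barrier, counted from the separated molecules, by 10.8 kcal/mol.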